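Bonds to keep track of, made and broken, by label, straight from the drawing: `CN(C)C(=O)[C@H:11]1[CH2:6][C@@H:9]2[CH:4]=[CH:3][C@H:10]1[CH:7]=[CH:2]2>>CN(C)C(=O)[CH:11]=[CH2:6].[cH:9]1[cH:4][cH:3][cH:10][cH:7][cH:2]1`. As drawn, from left to right, this step is a retro-Diels-Alder loss of an alkene from a bicyclooctadiene to an arene. C9-C6 and C10-C11 are the two bonds that break. C11-C6, a single bond in the reactant, rises to a double bond in the alkene product. The reactant is bicyclic: bridgeheads C9 and C10 are linked by three two-carbon bridges, C4-C3, C7-C2 and C11-C6. C9, C4, C3, C10, C7 and C2 make up a six-membered ring in the reactant, and that ring is the benzene on the product side. C9-C4, C9-C2, C3-C10 and C10-C7 are drawn single in the reactant and gain double-bond character in the benzene. C4-C3 and C7-C2 are drawn double in the reactant and end up as benzene ring bonds. C9, C10 and C11 are stereocentres as drawn. C11 carries one hydrogen and the dimethylamide group, attached through its carbonyl carbon. C6 is a methylene end, and C9 and C10 each carry one hydrogen. One level serves throughout, B3LYP-D3(BJ)/def2-SVP, and the energies are electronic; each barrier stands above the reactant at its lowest located minimum; nothing was optimised in a solvent model: the gas-phase geometries are kept, and the energy in such a model is computed on them as they are. This step's barrier stands at 23.0 kcal/mol in the gas phase and at 22.7 kcal/mol in a conductor-like polarizable continuum model of toluene, and the shift is -0.3 kcal/mol. Taking the 158 counted steps of the class together, eight of ten shifts lie from -0.6 kcal/mol to -0.1 kcal/mol, around a median of -0.4 kcal/mol; this step belongs to those counted and lies within that span. If a further step of this class is in question, take 0.4 kcal/mol off its barrier in the gas phase to estimate the one in the conductor-like model of toluene, the margin being 0.3 kcal/mol, the span's greatest distance from the median; the margin takes up the spread of the shift: how near a continuum model comes to a real solvent is another matter; with 0.3 kcal/mol of margin on 0.4 kcal/mol, eight cases of ten share the sign of the shift, while its size runs from -0.6 kcal/mol to -0.1 kcal/mol. On the present step 23.0 kcal/mol less 0.4 kcal/mol comes out at 22.6 kcal/mol, and the calculation in the conductor-like model of toluene has 22.7 kcal/mol, and that leaves 0.1 kcal/mol, inside the margin; with nothing taken off the gap would be 0.3 kcal/mol. B3LYP-D3(BJ)/def2-SVP puts this step's gas-phase barrier too low: on the same geometries ωB97M-V/def2-TZVP gives 30.7 kcal/mol.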